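`[Br-:7].C[CH2:3][Br:4]`

Two bonds define this case: Br7-C3 forms, and C3-Br4 breaks. The reaction as drawn is `[Br-:7].C[CH2:3][Br:4]>>C[CH2:3][Br:7].[Br-:4]`. The reactants are a free bromide ion, `[Br-:7]`, and bromoethane, `C[CH2:3][Br:4]`; the products are `C[CH2:3][Br:7]` and `[Br-:4]`. Read without the labels, the two sides of the equation are the same pair of species. The carbon at which the exchange takes place, C3, is a methylene carbon that carries a methyl group, two hydrogen atoms and Br4. The negative charge stands on Br7 at the start and on Br4 at the end.

The drawn structures leave several matters open, and these are the matters that a discussion of the case has to address. Where along the path does the transition state lie? How far has each of the two bonds changed when the saddle point is reached? How high is the barrier, and how does its value depend on the level at which the energy is evaluated?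

Two conventions need to be fixed at this stage. For the energies, energies are given in electronic energy at B3LYP-D3(BJ)/ma-def2-SVP (with p functions on hydrogen) in a conductor-like polarizable continuum model of acetonitrile, unless something else is named, and a barrier is counted from the complex of the two partners; the geometries were optimised in that medium too. For the electronic measure of bonding, the bond orders are of Wiberg's kind, in the IAO basis.

The path is followed from the reactant end, and the quantities to watch are the two distances from C3 to the bromine atoms and the bond orders that go with them. At the reactant end of the stretch, 2% into the stretch of the path in which the bonds change, the electronic energy at B3LYP-D3(BJ)/ma-def2-SVP (with p functions on hydrogen) in a conductor-like polarizable continuum model of acetonitrile stands at 5.7 kcal/mol above the complex of the two partners; Br7-C3 is 3.12 Å long (bond order 0.04), C3-Br4 is 2.12 Å long (0.87).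

The next matter is the position of the saddle point within that stretch. In the calculation, the transition state comes at 50% of the stretch of the path in which the bonds change. With respect to the bonds themselves, judged by how far the bond changes have come, the transition state is central. On the shape of the whole passage, along the path the bonds change in one stage.

How do the two bonds stand relative to each other on the way? Each bond has its own midpoint of change. For the bond to the entering bromine, Br7-C3 is half changed at 56% of the stretch of the path in which the bonds change. For the bond to the departing bromine, C3-Br4 is half changed at 44% of that stretch.

Beyond the saddle point the same two distances and bond orders remain the things to look at, now toward the product end. There, 97% into the stretch of the path in which the bonds change, the electronic energy at B3LYP-D3(BJ)/ma-def2-SVP (with p functions on hydrogen) in a conductor-like polarizable continuum model of acetonitrile stands at 5.6 kcal/mol above the complex of the two partners; Br7-C3 is 2.12 Å long (bond order 0.87), C3-Br4 is 3.11 Å long (0.04).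

What remains is the height of the saddle point itself. The path's own level yields a barrier in electronic energy above the complex of the two partners at B3LYP-D3(BJ)/ma-def2-SVP (with p functions on hydrogen) in a conductor-like polarizable continuum model of acetonitrile that comes to 16.8 kcal/mol. A single-point evaluation on the same geometries returns a barrier in electronic energy above the complex of the two partners at ωB97M-V/def2-TZVP//B3LYP-D3(BJ)/ma-def2-SVP (with p functions on hydrogen) in a conductor-like polarizable continuum model of acetonitrile that comes to 21.5 kcal/mol.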